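`FC(F)[C:3]1=[CH:7][C@@H:2]2[CH:10]=[CH:4][C@H:1]1[CH2:5][CH2:11]2`

Let us put the molecule on the board and read it slowly. The difluoromethyl group sits on C3, and C3 is bonded to the bridgehead C1. The other bridgehead, C2, carries only a hydrogen besides its three ring bonds. C1 is bonded to C3, C4 and C5, while C2 is bonded to C7, C10 and C11. The ring that holds both double bonds has six atoms. We can walk round it: C1, C3, C7, C2, C10, C4, and back to C1. The double bonds in that ring are C3=C7 and C4=C10. Across it runs a bridge of two methylene carbons, C5 and C11, which joins C1 to C2. So C3 stands one bond from C1 and two bonds from C2, by way of C7. That one substituent is all that tells the two ends of the bridge apart.

Here is the step as drawn, left to right: `FC(F)[C:3]1=[CH:7][C@@H:2]2[CH:10]=[CH:4][C@H:1]1[CH2:5][CH2:11]2>>FC(F)[c:3]1[cH:7][cH:2][cH:10][cH:4][cH:1]1.[CH2:5]=[CH2:11]`.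

The step drawn here, read from left to right, is a retro-Diels-Alder loss of an alkene from a bicyclooctadiene to an arene.

Reading the drawing, C2-C11 breaks and C1-C5 breaks, so two bonds break. C5-C11 rises to a double bond, and the two bridge carbons leave as ethylene. What stays behind is the ring we just walked round, now drawn as an arene with the difluoromethyl group still on C3.

What would one expect from these structures alone? The forecaster reasoned that one cyclic shift of six electrons would create the new pi bonds of the ring and of the bridge, and it expected a path in a single stage with no intermediate. The forecaster reasoned that two carbon-carbon single bonds would have to stretch before the ring felt any gain, and it judged the barrier from that cost. The forecaster thought that a difluoromethyl group away from the breaking bonds would perturb the barrier little. The forecaster reasoned that the products would lie much lower than the reactant; it expected an early transition state on that account.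

The two ends of the bridge were the remaining question. The forecaster reasoned that stretching C2-C11 would put radical-like character on C2 and carry it through the ring onto C3, where the difluoromethyl group could stabilize it. It reasoned that stretching C1-C5 would place that character only next to the substituted carbon, so it expected C2-C11 to change before C1-C5.

Now we walk the path itself, and we should agree on our terms. Unless something else is named, an energy here is an electronic energy at B3LYP-D3(BJ)/def2-SVP in the gas phase, and a barrier is counted from the minimum at the reactant end of the path. The bond orders are of Wiberg's kind, in the IAO basis.

On the way up, we keep our eyes on the two bridge bonds, C2-C11 and C1-C5, and on the energy. 26% into the stretch of the path in which the bonds change, the electronic energy at B3LYP-D3(BJ)/def2-SVP in the gas phase stands at 23.2 kcal/mol above the minimum at the reactant end of the path; C2-C11 is 1.95 Å long (bond order 0.71), C1-C5 is 1.90 Å long (0.73).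

Where along the way does the highest point lie? The transition state lies at 45% of the stretch of the path in which the bonds change. The two bridge bonds at that spot deserve a second look. 45% into the stretch of the path in which the bonds change, the electronic energy at B3LYP-D3(BJ)/def2-SVP in the gas phase stands at 29.3 kcal/mol above the minimum at the reactant end of the path; C2-C11 is 2.13 Å long (bond order 0.46), C1-C5 is 2.09 Å long (0.48).

What does the whole climb cost? The step has a barrier in electronic energy above the minimum at the reactant end of the path at B3LYP-D3(BJ)/def2-SVP in the gas phase that comes to 29.3 kcal/mol. Beside it stands a barrier in electronic energy above the minimum at the reactant end of the path at ωB97M-V/def2-TZVP//B3LYP-D3(BJ)/def2-SVP in the gas phase that comes to 35.9 kcal/mol. For the height: the blind forecast of 38.0 kcal/mol for the barrier in electronic energy above the minimum at the reactant end of the path at B3LYP-D3(BJ)/def2-SVP in the gas phase lies 8.7 kcal/mol over the calculated value. As to the place of the saddle point, the blind forecast that the transition state would be early does not hold: judged by how far the bond changes have come, the transition state is central.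

Next we set the two bridge bonds against each other. C2-C11 and C1-C5 are about equally far along at the transition state. C2-C11 is half changed at 44% of the stretch of the path in which the bonds change, and C1-C5 is half changed at 45% of that stretch. On the sequence, the blind forecast that C2-C11 would change before C1-C5 along the path does not hold: along the path C2-C11 and C1-C5 change together. The forecast that the path would run in one stage holds: the path has a single stage.

Past the saddle point, we stay with the same two bridge bonds and ask what remains of them. 99% into the stretch of the path in which the bonds change, the electronic energy at B3LYP-D3(BJ)/def2-SVP in the gas phase stands at 8.5 kcal/mol above the minimum at the reactant end of the path; C2-C11 is 2.64 Å long (bond order 0.05), C1-C5 is 2.61 Å long (0.05). At 99% of that stretch the path is not yet at its end: the energy there lies 13.1 kcal/mol above the minimum at the product end of the path. The calculation finds a -4.6 kcal/mol reaction energy in electronic energy between the minima at the two ends of the path at B3LYP-D3(BJ)/def2-SVP in the gas phase.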